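The forecaster could see the structures, the bonds that change, the level, the medium and what was asked; it saw no number of the calculation, neither an energy nor a distance. The step in question is `O=[S@:5]1[CH2:7][CH:2]=[CH:6][C@H:3](c2ccoc2)[O:1]1>>O=[S:5]=[O:1].c1cc(/[CH:3]=[CH:6]\[CH:2]=[CH2:7])co1`. The step drawn here, read from left to right, is a retro-hetero-Diels-Alder loss of sulfur dioxide from a sultine to a diene.

The reactant `O=[S@:5]1[CH2:7][CH:2]=[CH:6][C@H:3](c2ccoc2)[O:1]1` is a six-membered ring built from S5, O1, C3, C6, C2 and C7. S5 also carries an oxygen outside the ring by a double bond, and C3 bears a furyl group. C7 is a methylene end, joined to S5 and to C2, and C2 and C6 share the one carbon-carbon double bond of the ring. Reading across the arrow, C7-S5 and C3-O1 are the two bonds that break. O1-S5 rises to a double bond, and the sulfur unit leaves as `O=S=O`. In the carbon chain, C2-C6 drops to a single bond, while C7-C2 and C6-C3 each rise to a double bond. The chain leaves as the diene `[CH2:7]=[CH:2]/[CH:6]=[CH:3]\c1ccoc1`, with the furyl group still on C3.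

From these structures the forecaster reasoned that the two breaking bonds would differ. It reasoned that the furyl group on C3 should stabilise developing positive or radical character at that carbon. The forecaster expected C3-O1 to be stretched well beyond its normal length. C7-S5 would have no stabilising substituent on C7, and it should be stretched by a smaller fraction of its own length. The forecaster reasoned that the carbon-sulfur distance would still be the greater of the two because it would start greater. The forecaster assumed that the overall energy change would be close to balanced, so the transition state should sit near the middle of the path. The forecaster judged that this kind of extrusion would be a facile thermal process. It expected the furyl group to lower the barrier further through conjugation in the transition state.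

Along the path the bonds change in one stage. The reactant is the place to begin, and its ring holds C7-S5 at 1.85 Å at the reactant end of the path and C3-O1 at 1.44 Å. The saddle point is endo, and its reacting atoms form a ring of six atoms. On the sulfur side the optimised structure has C7-S5 at 2.20 Å at the transition state. The forecast of 2.30 Å for C7-S5 is 0.10 Å longer than the calculated value and counts as a hit. On the oxygen side the calculation has C3-O1 at 2.01 Å. The forecast of 2.05 Å for C3-O1 is 0.04 Å longer than the calculated value and counts as a hit.

How far have the bonds come at that point? The bond orders are of Wiberg's kind, in the IAO basis and the charges are IAO charges, at B3LYP-D3(BJ)/def2-SVP. For the pair that breaks, the bond order of C7-S5 at the transition state, 0.45, is larger than that of C3-O1, 0.36. The carbon chain shows C7-C2 with a bond order of 1.32 at the transition state, C6-C3 with a bond order of 1.32 and C2-C6 with a bond order of 1.52. The unit that leaves shows O1-S5 with a bond order of 1.09. Its oxygen atom O1 carries a charge of -0.57 e on O1 at the reactant end of the path and then a charge of -0.71 e on O1 at the transition state. Its sulfur atom S5 carries a charge of 1.25 e on S5 at the reactant end of the path and then a charge of 1.28 e on S5 at the transition state. Back at the breaking bonds, C7-S5 has covered 48% of the way to its product bond order, and C3-O1 has covered 62% of the way to its product bond order. The two breaking bonds have made 55% of their change in bond order on average. The blind forecast that the transition state would be central holds: the saddle point is central.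

The remaining question is how high the saddle point stands. For the energies, what follows is electronic energy with zero-point energy at ωB97M-V/def2-TZVP on geometries from B3LYP-D3(BJ)/def2-SVP in the gas phase wherever nothing else is named, with each barrier counted from the reactant at its lowest located minimum. The step as a whole comes with a 5.4 kcal/mol reaction energy in electronic energy with zero-point energy between the separate, relaxed molecules of the two sides at ωB97M-V/def2-TZVP//B3LYP-D3(BJ)/def2-SVP in the gas phase. What does a surrounding medium do to the climb? Going from the gas phase to a conductor-like polarizable continuum model of acetonitrile at B3LYP-D3(BJ)/def2-SVP, in electronic energy, moves the barrier, counted from the reactant at its lowest located minimum, by 0.1 kcal/mol, which counts as about the same. Going from the gas phase to a conductor-like polarizable continuum model of toluene at B3LYP-D3(BJ)/def2-SVP, in electronic energy, moves the barrier, counted from the reactant at its lowest located minimum, by 0.0 kcal/mol, which counts as about the same. The choice of functional and basis set comes next: the barrier in electronic energy with zero-point energy above the reactant at its lowest located minimum in the gas phase, always with the saddle point and the minima on both sides as optimised at B3LYP-D3(BJ)/def2-SVP, comes to 18.2 kcal/mol at B3LYP-D3(BJ)/def2-SVP, 13.6 kcal/mol at B3LYP-D3(BJ)/def2-TZVP, 23.6 kcal/mol at PBE0-D3(BJ)/def2-SVP, 26.7 kcal/mol at ωB97X-D/def2-SVP and 24.3 kcal/mol at ωB97M-V/def2-TZVP. The blind forecast of 26.0 kcal/mol for the barrier in electronic energy with zero-point energy above the reactant at its lowest located minimum at ωB97M-V/def2-TZVP//B3LYP-D3(BJ)/def2-SVP in the gas phase lies 1.7 kcal/mol over the calculated value and counts as a hit.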